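Two bonds have to be made in `C[C:7](C)=[S+:5][O-:1].CC(C)(C)C[C:2]#[CH:4]>>CC(C)(C)C[C:2]1=[CH:4][C:7](C)(C)[S:5][O:1]1`: C7-C4 and O1-C2. As drawn, from left to right, this step is a 1,3-dipolar cycloaddition of a sulfine (a thiocarbonyl oxide) to an alkyne. In the sulfine, C7 carries two methyl groups and is double-bonded to S5, and S5 holds O1, with the positive formal charge on S5 and the negative one on O1. In the alkyne, C4 is the terminal carbon with its hydrogen, and C2 bears a methylene group that carries a tert-butyl group. C7 is joined to C4 and O1 to C2, so a ring closes. As drawn, C7-S5 drops to a single bond and C4-C2 goes from a triple to a double bond. The product is a five-membered ring, running C2, C4, C7, S5, O1 and back to C2.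

The saddle point and the minima on both sides were optimised at B3LYP-D3(BJ)/def2-SVP in the gas phase, and at that saddle point the reacting atoms form a ring of five atoms. How high does the saddle point stand above the separated molecules, how much energy does the whole step release, and what do other levels give for these structures? Throughout, energies are given in electronic energy at B3LYP-D3(BJ)/def2-SVP in the gas phase, unless something else is named, and a barrier is counted from the separated molecules. The geometry's own level gives a 13.7 kcal/mol barrier in electronic energy above the separated molecules at B3LYP-D3(BJ)/def2-SVP in the gas phase. For the whole step, the calculation finds a reaction energy of -60.1 kcal/mol in electronic energy between the separate, relaxed molecules of the two sides at B3LYP-D3(BJ)/def2-SVP in the gas phase. What does the dispersion term contribute? At B3LYP-D3(BJ)/def2-SVP, in electronic energy, the D3(BJ) dispersion term lowers the barrier, counted from the separated molecules, by 8.0 kcal/mol.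

Every other level is a single point on the structures already optimised. The first of them carries the same name minus the dispersion term and yields a 21.7 kcal/mol barrier in electronic energy above the separated molecules at B3LYP/def2-SVP//B3LYP-D3(BJ)/def2-SVP in the gas phase. Its counterpart for the whole step is a reaction energy of -52.4 kcal/mol in electronic energy between the separate, relaxed molecules of the two sides at B3LYP/def2-SVP//B3LYP-D3(BJ)/def2-SVP in the gas phase. Another functional on the basis set of the optimisation comes next, with an 18.6 kcal/mol barrier in electronic energy above the separated molecules at ωB97X-D/def2-SVP//B3LYP-D3(BJ)/def2-SVP in the gas phase. Its counterpart for the whole step is a reaction energy of -64.5 kcal/mol in electronic energy between the separate, relaxed molecules of the two sides at ωB97X-D/def2-SVP//B3LYP-D3(BJ)/def2-SVP in the gas phase. Going from B3LYP-D3(BJ)/def2-SVP to ωB97X-D/def2-SVP//B3LYP-D3(BJ)/def2-SVP, in electronic energy in the gas phase, raises the barrier, counted from the separated molecules, by 4.9 kcal/mol. The last level of the series keeps that functional, changes the basis set and yields a 20.6 kcal/mol barrier in electronic energy above the separated molecules at ωB97X-D/6-311+G(d,p)//B3LYP-D3(BJ)/def2-SVP in the gas phase. The whole step there comes to a reaction energy of -56.1 kcal/mol in electronic energy between the separate, relaxed molecules of the two sides at ωB97X-D/6-311+G(d,p)//B3LYP-D3(BJ)/def2-SVP in the gas phase. Going from B3LYP-D3(BJ)/def2-SVP to ωB97X-D/6-311+G(d,p)//B3LYP-D3(BJ)/def2-SVP, in electronic energy in the gas phase, raises the barrier, counted from the separated molecules, by 7.0 kcal/mol. Outside that comparison, ωB97M-V/def2-TZVP, which benchmarks usually find more accurate, gives this step a barrier of 23.2 kcal/mol and a reaction energy of -48.5 kcal/mol on the same geometries.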